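`C[C@@H:3]([OH:8])[CH2:6]OC=O`

Let us begin with what sits where. C3 carries a methyl group, the hydroxyl oxygen O8 and the hydrogen H3, and H8 sits on O8. Its neighbour C6 carries H6, a second hydrogen and the oxygen of the ester group. We write the step on the board as `C[C@@H:3]([OH:8])[CH2:6]OC=O>>C[C:3](=[O:8])[CH2:6]OC=O.[H][H]`. Reading the two sides against each other, H8-H6 forms, C6-H3 forms, C6-H6 breaks, C3-H3 breaks, O8-H8 breaks, and C3-O8 rises to a double bond. So H3 moves over to the neighbouring carbon, and the two hydrogens that leave come from different heavy atoms.

What might we make of that from the structures alone? The forecaster reasoned that H6 would depart as a hydride-like partner for the acidic H8. The forecaster expected the lone pairs of the ester oxygen to stabilise the electron-poor centre left at C6. The forecaster pictured O8 as an alkoxide-like centre that would push H3 off C3 as a hydride toward C6. The forecaster concluded that the two hydrogens would come together first and that O8-H8 would break before C3-H3. The forecaster inferred a path in two stages through one transition state. The forecaster thought that this transition state should be central. The forecaster reasoned that making hydrogen from an alcohol and a hydrogen on carbon was already a costly process and that the extra hydride shift would add to the cost.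

Now we walk the path, and we need one convention for the numbers: unless something else is named, an energy here is an electronic energy at B3LYP-D3(BJ)/def2-SVP in the gas phase, and a barrier is counted from the minimum at the reactant end of the path. Bond orders are Wiberg bond orders in the IAO basis.

Where does the transition state lie? The transition state lies at 47% of the stretch of the path in which the bonds change. We look at H8-H6 and O8-H8 at that saddle point: at 47% of the stretch of the path in which the bonds change the electronic energy at B3LYP-D3(BJ)/def2-SVP in the gas phase is 93.0 kcal/mol above the minimum at the reactant end of the path, with H8-H6 at 0.85 Å (bond order 0.74), C6-H3 at 1.71 Å (0.21), C6-H6 at 2.06 Å (0.16), C3-H3 at 1.19 Å (0.66), O8-H8 at 1.57 Å (0.20). The blind forecast that the transition state would be central holds: the several forming and breaking bonds have made 57% of their change in bond order at the transition state, on average: by that measure (under 40% early, over 60% late) it is central; where it lies on the way, in per cent of the stretch, is another measure.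

How high is this saddle point? The calculation gives a 99.8 kcal/mol barrier in electronic energy above the minimum at the reactant end of the path at ωB97M-V/def2-TZVP//B3LYP-D3(BJ)/def2-SVP in the gas phase. The path's own figure is a 93.0 kcal/mol barrier in electronic energy above the minimum at the reactant end of the path at B3LYP-D3(BJ)/def2-SVP in the gas phase. The blind forecast of 90.0 kcal/mol for the barrier in electronic energy above the minimum at the reactant end of the path at B3LYP-D3(BJ)/def2-SVP in the gas phase was 3.0 kcal/mol too low.

Now we turn to C6-H3 and C3-H3, the two bonds around H3: at 76% of the stretch of the path in which the bonds change the electronic energy at B3LYP-D3(BJ)/def2-SVP in the gas phase is 77.9 kcal/mol above the minimum at the reactant end of the path, with H8-H6 at 0.78 Å (bond order 0.92), C6-H3 at 1.38 Å (0.57), C6-H6 at 2.33 Å (0.02), C3-H3 at 1.39 Å (0.29), O8-H8 at 1.82 Å (0.06). The point at 76% of that stretch is not the path's end: its energy stands 59.7 kcal/mol above the minimum at the product end of the path. The calculation gives a reaction energy of 18.2 kcal/mol in electronic energy between the minima at the two ends of the path at B3LYP-D3(BJ)/def2-SVP in the gas phase.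

Do O8-H8 and C3-H3 change together or one after the other? O8-H8 is half changed at 30% of the stretch of the path in which the bonds change, and C3-H3 is half changed at 64% of that stretch. The blind forecast that O8-H8 would change before C3-H3 along the path holds: along the path C3-H3 lags behind O8-H8. As for the form of the path, the forecast that the path would run in two stages does not hold: the path has a single stage.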